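The forecaster could see the structures of the two molecules, the bonds that change, the level and the medium, and it could see no number of the calculation. The step as drawn is `CC(=O)[N-:6][N+:1](C)=[CH2:5].Fc1cccc([C:7]#[CH:8])c1>>CC(=O)[N:6]1[N:1](C)[CH2:5][CH:8]=[C:7]1c1cccc(F)c1`. As drawn, from left to right, this step is a 1,3-dipolar cycloaddition of an azomethine imine to an alkyne. Partner A is `[CH2:5]=[N+:1](C)[N-:6]C(C)=O`, which bears N1, C5 and N6, and partner B is `[CH:8]#[C:7]c1cccc(F)c1`, which bears C7 and C8.

In partner A the three atoms C5, N1 and N6 form a chain. C5 is a methylene carbon joined to N1 by a double bond. N1 bears a methyl group and a formal positive charge. N6 bears an acetyl group and a formal negative charge, so the reacting ends of the chain are C5 and N6. In partner B the terminal alkyne carbon C8 bears a hydrogen, and C7 bears the fluorinated phenyl ring. Two bonds form, C5-C8 and N6-C7. C5-N1 drops to a single bond, and C8-C7 goes from a triple bond to a double bond. The product holds a five-membered ring and carries no formal charges. In it, N1 keeps its methyl group, N6 keeps its acetyl group, and C7 keeps the aryl ring.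

The forecaster reasoned that the acetyl group would pull electron density from the nitrogen end of partner A and make that end a poorer nucleophile. It pictured C5 as the natural electrophilic end of partner A and C8 as the more electron-rich alkyne carbon. The forecaster thought that the aryl ring could support developing positive or radical character on C7. The forecaster concluded that the main orbital pairing would run between C5 and C8. The forecaster expected C5-C8 to be the shorter of the two forming bonds at the transition state. The forecaster argued that N6-C7 should trail because the lone pair on N6 would be engaged with the acetyl carbonyl and because the aryl ring would encumber C7. For the barrier, the forecaster judged that the acetyl group would slow partner A somewhat. It judged that the terminal aryl alkyne would be a decent partner even though it would be unactivated. The forecaster reasoned that forming two new bonds would release substantial energy, and it inferred an early transition state with both forming bonds still long.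

Here the level is ωB97M-V/def2-TZVP//B3LYP-D3(BJ)/def2-SVP in the gas phase, energies are told in electronic energy and a barrier is measured from the separated molecules, save where something else is named. The path has a single stage, and its saddle point has a single imaginary frequency of 339i cm-1. How high does that saddle point stand above the separated molecules? Level after level on the same structures (the saddle point and the minima on both sides, from B3LYP-D3(BJ)/def2-SVP), the barrier in electronic energy above the separated molecules in the gas phase reads 5.6 kcal/mol at B3LYP-D3(BJ)/def2-SVP, 14.4 kcal/mol at B3LYP/6-31G(d), 4.7 kcal/mol at B3LYP-D3(BJ)/6-31G(d), 12.0 kcal/mol at ωB97X-D/def2-TZVP and 12.0 kcal/mol at ωB97M-V/def2-TZVP. The blind forecast of 16.0 kcal/mol for the barrier in electronic energy above the separated molecules at ωB97M-V/def2-TZVP//B3LYP-D3(BJ)/def2-SVP in the gas phase came out 4.0 kcal/mol too high.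

The step as a whole has a -62.2 kcal/mol reaction energy in electronic energy between the separate, relaxed molecules of the two sides at ωB97M-V/def2-TZVP//B3LYP-D3(BJ)/def2-SVP in the gas phase. The barrier can also be split into the cost of deforming each partner and the energy that the deformed partners gain from each other. The 11.9 kcal/mol of electronic energy to distort partner A, the 7.6 kcal/mol of electronic energy to distort partner B and the electronic interaction energy of -13.9 kcal/mol between them add up to the barrier of 5.6 kcal/mol in electronic energy above the separated molecules at B3LYP-D3(BJ)/def2-SVP in the gas phase. The electronic distortion energy of partner A at B3LYP-D3(BJ)/def2-SVP in the gas phase, 11.9 kcal/mol, is larger than that of partner B, 7.6 kcal/mol.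

The frontier orbitals come next. Partner A has the HOMO of partner A at -6.0 eV at B3LYP-D3(BJ)/def2-SVP and the LUMO of partner A at -1.7 eV at B3LYP-D3(BJ)/def2-SVP. Partner B has the HOMO of partner B at -6.7 eV at B3LYP-D3(BJ)/def2-SVP and the LUMO of partner B at -1.3 eV at B3LYP-D3(BJ)/def2-SVP. The gap from the HOMO of partner B to the LUMO of partner A at B3LYP-D3(BJ)/def2-SVP, 5.0 eV, is larger than the gap from the HOMO of partner A to the LUMO of partner B at B3LYP-D3(BJ)/def2-SVP, 4.7 eV.

The bond orders are of Wiberg's kind, in the IAO basis and the charges are IAO charges, at B3LYP-D3(BJ)/def2-SVP. On the movement of charge between the two molecules, partner A has given up 0.03 e of charge at the transition state, and partner B has taken up 0.03 e of charge at the transition state.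

The geometry of the ring being closed is the next question. The optimised structure has C5-C8 at 2.15 Å at the transition state. The forecast of 2.20 Å for C5-C8 came out 0.05 Å too long, which counts as a hit. The other forming bond is N6-C7 at 2.57 Å. The forecast of 2.50 Å for N6-C7 came out 0.07 Å too short, which counts as a hit. The finished ring gives the reference values, with C5-C8 at 1.51 Å at the product end of the path and N6-C7 at 1.42 Å.

Bond orders describe the same structure in electronic terms. The forming bonds appear as C5-C8 with a bond order of 0.34 at the transition state and N6-C7 with a bond order of 0.15. The two multiple bonds appear as C5-N1 with a bond order of 1.42 and C8-C7 with a bond order of 2.51. As for progress, C5-C8 has covered 33% of the way to its product bond order, and N6-C7 has covered 15% of the way to its product bond order. The motion across the saddle point tells of the same two bonds: of the stretching of the two forming bonds in the imaginary mode, C5-C8 makes up 90%. Along the path N6-C7 lags behind C5-C8. On average the two forming bonds stand at 24% of their change in bond order at the transition state. The blind forecast that the transition state would be early holds: the transition state is early.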